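What could the forecaster see? The two reactants, the product, the list of changing bonds. What not? Any number of the calculation. I put myself in the same seat and read the structures.

The reactants are `C=[C:3]1C[N:6]1C` and `N/[CH:8]=[CH:5]/O`. The product is `C=[C:3]1C[N:6](C)[C@H:5](O)[C@@H:8]1N`. In the ring reactant, C3 and N6 sit in a three-membered ring. C3 also carries an exocyclic methylene group, and N6 carries a methyl group. In the other reactant, C8 bears an amino group and C5 bears a hydroxy group, with a double bond between the two carbons. The product is one molecule with a five-membered ring. I commit to the bookkeeping. C3-C8 forms. N6-C5 forms. N6-C3 breaks. Between C5 and C8 the product is drawn with a single bond.

Now the forecast. The forecaster reasoned that a stretching N6-C3 would leave positive charge at C3, and it mistakenly held that the methylene group would share this charge over an allyl-like fragment, though a cation at C3 would be vinylic, not allylic. It reasoned that this supposed sharing should make the ring bond cheaper to break than in a plain ring of this kind. The forecaster thought that the amino and hydroxy groups would push electrons into the double bond, so that C8 should attack C3. Even so, it expected the climb to be costly, since a ring bond would have to open without a catalyst while two new bonds close. The forecaster argued that the alkene would also give up its conjugation with its two groups. For the geometry, it expected N6-C3 to be stretched beyond a normal single bond but not broken. It expected C3-C8 to be somewhat longer than that. The forecaster pictured one bond partly broken and one partly made to about the same degree, and it concluded that the transition state would be central.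

That is the forecast. I turn to the calculation.

The RGD1 data set gives the saddle point and the energies: electronic energies at B3LYP-D3/TZVP in the gas phase, each side as the set optimised it, each molecule on its own. Ours, on the set's geometries, are the bond orders (Wiberg, IAO basis) and the IAO charges, at B3LYP-D3(BJ)/def2-SVP. The set assigned the saddle point to this reaction with a trained classifier, and it reports no path followed from it at a DFT level.

Geometry comes before energy. The reacting atoms form a ring of four atoms at the saddle point. For the new carbon-carbon contact, the optimised structure has a C3-C8 distance of 1.69 Å at the transition state. On that length: the forecast of 2.20 Å for C3-C8 came out 0.51 Å too long. Next, the ring bond. I find an N6-C3 distance of 1.52 Å. The forecast of 2.05 Å for N6-C3 came out 0.53 Å too long. The remaining contact shows an N6-C5 distance of 2.11 Å.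

How far has each bond come? In bond-order terms, C3-C8 has made 72% of its change in bond order, and N6-C3 has made 21% of its change in bond order. The forecaster had pictured these bonds about equally far along, but C3-C8 is ahead. For the nitrogen-carbon contact that closes the ring, N6-C5 has made 32% of its change in bond order. As an overall figure, the three forming and breaking bonds have made 42% of their change in bond order on average. Where the saddle point sits between the two sides: the blind forecast that the transition state would be central holds: the transition state is central.

Now the energies. I take the balance of the two sides, then the way back, then the climb. The computed balance is a reaction energy that comes to -55.2 kcal/mol. For the back reaction there is a reverse barrier of 93.2 kcal/mol above the product. In the forward direction, the calculation gives a barrier above the separate reactants that comes to 38.0 kcal/mol. As for that height, the blind forecast of 38.0 kcal/mol for the barrier came out exactly right, which counts as a hit.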